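Look first at what you can read off the drawing of `CN1[CH2:9][CH:4]=[C:7](C(C)(C)C)[CH2:3]1`. The reacting carbons are C9 and C3, and each is a methylene carbon: C9 holds H9 and one further hydrogen, C3 holds H3 and one further hydrogen. A methyl group sits on the ring nitrogen, which stands next to both of them. What stands next to C3 on its other side? C7, and C7 bears a tert-butyl group. And on the other side of C9? C4, which bears a hydrogen and no group.

Written out with labels, the step is `CN1[CH2:9][CH:4]=[C:7](C(C)(C)C)[CH2:3]1>>Cn1[cH:9][cH:4][c:7](C(C)(C)C)[cH:3]1.[H][H]`.

As drawn, from left to right, this step is a loss of dihydrogen from a five-membered ring (a 1,4-elimination across the ring).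

What are you looking at on each side? On the left stands one molecule, a dihydropyrrole, with its one ring double bond between C4 and C7. On the right stand two molecules: the pyrrole `Cn1[cH:9][cH:4][c:7](C(C)(C)C)[cH:3]1` and dihydrogen `[H][H]`.

Which bonds are new on the product side? H9-H3 forms, and it is the one bond of dihydrogen, joining a hydrogen from C9 to a hydrogen from C3. C9-C4 rises to a double bond, and C7-C3 rises to a double bond.

And which are gone? H9-C9 breaks, C3-H3 breaks, and C4-C7 drops to a single bond.

Both reaction energies are taken between the separate, relaxed molecules of the two sides, the reactant side's energy being taken off the product side's; in this class one molecule becomes two; everything here is at B3LYP-D3(BJ)/def2-SVP in the gas phase, the geometries and harmonic frequencies too. In electronic energy the reaction energy is 5.5 kcal/mol, with zero-point energy -2.3 kcal/mol: this step's correction comes to -7.8 kcal/mol. Splitting one molecule into two turns some vibrations into free motion; each vibration holds zero-point energy even at absolute zero, and the product side carries less of that energy. Class aside, over 8,144 computed steps in which one molecule becomes two, none larger than 24 non-hydrogen atoms, the correction has a median of -3.8 kcal/mol, and four in five lie between -5.0 kcal/mol and -2.4 kcal/mol; for any such step of a class not counted here: take 3.8 kcal/mol off its electronic reaction energy; margin 1.4 kcal/mol. For the 210 steps counted in this class alone the correction has a median of -7.7 kcal/mol and spans -8.9 kcal/mol to -7.6 kcal/mol in four cases of five; this step's own correction lies inside that range. The reaction energy with zero-point energy of a further step of this class is estimated by its electronic reaction energy less 7.7 kcal/mol, the margin being 1.2 kcal/mol (how far that range reaches from its median); such a margin covers the correction alone and says nothing of how accurate either reaction energy is. The coarser rule, worked on this step, gives 1.7 kcal/mol where the calculation has -2.3 kcal/mol: 4.0 kcal/mol apart, outside the coarser rule's margin of 1.4 kcal/mol. The class's rule, worked likewise: 5.5 kcal/mol less 7.7 kcal/mol gives -2.2 kcal/mol, 0.1 kcal/mol from the computed -2.3 kcal/mol, inside the class's margin of 1.2 kcal/mol; on this step the class's rule is the closer of the two.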